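`c1cc[c:2]([N+:8]#[C-:5])c(C2CCCC2)c1`

Bonds to track here, C2-C5 and C2-N8, in `c1cc[c:2]([N+:8]#[C-:5])c(C2CCCC2)c1>>c1cc[c:2]([C:5]#[N:8])c(C2CCCC2)c1`.

The step drawn here, read from left to right, is a rearrangement of an isocyanide to a nitrile.

Start with the reactant. It has one benzene ring, six aromatic carbons, with two neighbouring ring carbons substituted and the other four each carrying a hydrogen. C2 is one of the two substituted carbons. It holds the isocyano group through nitrogen: C2 is bonded to N8, and N8 is triple-bonded to the terminal carbon C5. As drawn, N8 has a formal plus charge and C5 a formal minus charge, and C5 has no other neighbour. The ring carbon next to C2 carries a cyclopentyl group, a saturated five-membered carbocycle attached through one of its ring carbons. Nothing else is drawn on the left of the arrow: no second molecule, no reagent.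

Two bonds change. C2-N8 breaks and C2-C5 forms, in the same step. The group on C2 keeps its two atoms and swaps the end by which it is attached. The carbon-nitrogen triple bond of that group is drawn on both sides of the arrow, so it gets no word of change from me. The benzene ring and the cyclopentyl group are drawn unchanged as well.

In the product, the new bond is C2-C5: C5 now bears C2 and N8, N8 is a terminal nitrogen bonded to C5 alone, and neither atom carries a formal charge. The ring now holds a cyano group.

B3LYP-D3(BJ)/def2-SVP, gas phase, for energies, geometries and harmonic frequencies alike; in this class one molecule passes through the saddle point, and both barriers count from the reactant at its lowest located minimum. Vibrations keep half a quantum each even at absolute zero: the zero-point energy; its change on the way to the saddle point goes into the barrier. In electronic energy 41.9 kcal/mol, with zero-point energy 40.3 kcal/mol: this reaction's correction comes to -1.6 kcal/mol. Four in five of 192 counted reactions of the class show a correction from -1.8 kcal/mol to -1.6 kcal/mol, median -1.6 kcal/mol. For a further reaction of the class: its electronic barrier less 1.6 kcal/mol, margin 0.2 kcal/mol: enough in at least four of five counted reactions. Here: 41.9 kcal/mol less 1.6 kcal/mol leaves 40.3 kcal/mol, against 40.3 kcal/mol computed: 0.0 kcal/mol apart, inside the margin.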